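Start with what is drawn. The first partner, `[CH2:5]=[N+:1]([O-:3])CC(=O)OC`, has a terminal methylene carbon C5 doubly bonded to a positively charged N1, which carries the negatively charged O3 and a methylene arm ending in a methyl ester. The second partner, `[CH:4]1=[CH:7]C1`, is a three-membered carbon ring whose double bond joins C7 and C4. In the product `COC(=O)C[N:1]1[CH2:5][C@@H:7]2C[C@@H:4]2[O:3]1` the new bond C5-C7 forms and O3-C4 forms as well. C5-N1 drops to a single bond, C7-C4 drops to a single bond, and the formal charges are gone. The new heterocycle shares one edge with the small carbon ring. The approach is exo, and the reacting atoms form a ring of five atoms at the saddle point.

How high should the climb be? The forecaster reasoned that the carbon end of the dipole bears only hydrogens and should be easy to reach. It thought that the ester would count for little through its methylene spacer. The forecaster judged the small ring to be an eager partner, so it expected a barrier below that of an ordinary alkene. The forecaster argued that opening the ring double bond and trading pi bonds for two sigma bonds should release much energy.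

Before any energy, the convention: the level is ωB97M-V/def2-TZVP//B3LYP-D3(BJ)/def2-SVP in the gas phase and the energies are given in electronic energy, unless something else is named; a barrier is counted from the separated molecules. For the saddle point the calculation finds a barrier in electronic energy above the separated molecules at ωB97M-V/def2-TZVP//B3LYP-D3(BJ)/def2-SVP in the gas phase that comes to 3.4 kcal/mol. On the height of that climb, the blind forecast of 8.0 kcal/mol for the barrier in electronic energy above the separated molecules at ωB97M-V/def2-TZVP//B3LYP-D3(BJ)/def2-SVP in the gas phase lies 4.6 kcal/mol over the calculated value. The product side comes with a reaction energy in electronic energy between the separate, relaxed molecules of the two sides at ωB97M-V/def2-TZVP//B3LYP-D3(BJ)/def2-SVP in the gas phase that comes to -61.6 kcal/mol. The blind forecast of -48.0 kcal/mol for the reaction energy in electronic energy between the separate, relaxed molecules of the two sides at ωB97M-V/def2-TZVP//B3LYP-D3(BJ)/def2-SVP in the gas phase lies 13.6 kcal/mol over the calculated value.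

That was one way of quoting the barrier; the kind of energy is the next thing to vary. With the vibrational ground level included, going from electronic energy to electronic energy with zero-point energy at B3LYP-D3(BJ)/def2-SVP in the gas phase raises the barrier, counted from the separated molecules, by 1.6 kcal/mol. As for the enthalpy, going from electronic energy to enthalpy at B3LYP-D3(BJ)/def2-SVP in the gas phase moves the barrier, counted from the separated molecules, by 0.8 kcal/mol, which counts as about the same. The free energy is another matter: going from electronic energy to free energy (harmonic, 1 atm) at B3LYP-D3(BJ)/def2-SVP in the gas phase raises the barrier, counted from the separated molecules, by 14.0 kcal/mol. The treatment of low modes after Grimme lets each vibration's entropy lie between that of a harmonic oscillator and that of a free rotor, closer to the rotor the softer the vibration, while zero-point energy and enthalpy stay harmonic. Handled this way, the same saddle point has a barrier in free energy (low modes after Grimme, 1 atm) above the separated molecules at ωB97M-V/def2-TZVP//B3LYP-D3(BJ)/def2-SVP in the gas phase that comes to 17.5 kcal/mol. At the other standard state it shows a barrier in free energy (low modes after Grimme, 1 M) above the separated molecules at ωB97M-V/def2-TZVP//B3LYP-D3(BJ)/def2-SVP in the gas phase that comes to 15.6 kcal/mol.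

The remaining choice is the starting point of the count. The two partners can settle into a complex on the way in, and from there the calculation has a barrier in electronic energy above the complex of the two partners at ωB97M-V/def2-TZVP//B3LYP-D3(BJ)/def2-SVP in the gas phase that comes to 7.5 kcal/mol. With the low modes treated after Grimme, this other zero gives a barrier in free energy (low modes after Grimme, 1 atm) above the complex of the two partners at ωB97M-V/def2-TZVP//B3LYP-D3(BJ)/def2-SVP in the gas phase that comes to 9.6 kcal/mol.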